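`C[C:5](C)([NH2:4])[CH2:6][O:9]O`

The question is how high the barrier of this step is, and what margin belongs on a further step of its class. The ring of atoms in which the bonds change has four members at the saddle point, N4, C5, O9 and C6, in the step `C[C:5](C)([NH2:4])[CH2:6][O:9]O>>C[C:5](C)([O:9]O)[CH2:6][NH2:4]`. In this step a carbon-nitrogen bond forms, a carbon-oxygen bond forms, a carbon-nitrogen bond breaks and a carbon-oxygen bond breaks; the steps of its class, steps that start from one molecule, taken from two public data sets and computed anew, all share this pattern of bonds between the same elements. The sorting looks at the changing bonds and at which of them share an atom, at nothing beyond in the molecule; the members hold up to 9 non-hydrogen atoms. The reactant `C[C:5](C)([NH2:4])[CH2:6][O:9]O` is an open-chain, uncharged hydroperoxide. C5 carries two methyl groups, the amino group through N4, and the methylene carbon C6, and it bears no hydrogen. C6 bears two hydrogens and, through O9, the hydroperoxy group, whose outer oxygen carries that group's hydrogen. N4 bears two hydrogens. Around the ring, C5-N4 breaks and C6-O9 breaks, while C6-N4 forms and C5-O9 forms. In the product `C[C:5](C)([CH2:6][NH2:4])[O:9]O`, C5 bears the hydroperoxy group beside its two methyl groups, and C6, a methylene carbon as before, bears the amino group. In this class one molecule passes through the saddle point; level, geometries and harmonic frequencies: B3LYP-D3(BJ)/def2-SVP, gas phase; both barriers count from the minimum at the reactant end of the path. The zero-point energy is the vibrational energy left at absolute zero; the saddle point's share less the starting point's is added to the electronic barrier. This step's barrier is 77.6 kcal/mol in electronic energy and 74.4 kcal/mol with zero-point energy: a correction of -3.2 kcal/mol. Four in five of 104 counted steps of the class show a correction from -4.6 kcal/mol to -2.8 kcal/mol, median -4.0 kcal/mol; this step's correction lies inside that range. An estimate for a further step of the class: its electronic barrier with 4.0 kcal/mol taken off, give or take 1.2 kcal/mol; at least four counted steps in five bear that out. Here: 77.6 kcal/mol less 4.0 kcal/mol leaves 73.6 kcal/mol, against 74.4 kcal/mol computed: 0.8 kcal/mol apart, inside the margin.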